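Notes to self on `O[CH:1]=[CH2:6].C#C[C:5](=O)[CH:2]=C>>C#C[C:5](=O)[CH2:6][CH:1](O)[CH:2]=C`. Start from the drawings. The enol `[CH2:6]=[CH:1]O` has a hydroxyl group on C1, and C6 is its methylene end. In `C#C[C:5](=O)[CH:2]=C` the carbonyl carbon C5 carries an ethynyl group on one side and C2 on the other, and C2 is the inner carbon of a vinyl group. In the product `C#C[C:5](=O)[CH2:6][CH:1](O)[CH:2]=C` the C6 methylene sits next to the carbonyl group, and C1, still bearing its hydroxyl group, is bonded to C2. Read as bookkeeping: C1-C2 forms, C6-C5 forms, C5-C2 breaks, and C1-C6 drops to a single bond. The reacting atoms C1, C6, C5 and C2 make a ring of four atoms at the transition state.

What would one expect with only the drawings at hand? The forecaster reasoned that C6 would attack the carbonyl carbon C5, with the hydroxyl group on C1 expected to steady the positive character growing there. It reasoned that C5-C2 should loosen as C5 becomes tetrahedral, and that C2 could swing over to C1 only once that loosening was largely done. C5-C2 was therefore expected to change before C1-C2. The forecaster pictured a late transition state, with C5-C2 expected to be already stretched there. It thought the path would cross one saddle yet run in two stages, attack with cleavage and then closure. The forecaster judged that cleaving a carbon-carbon single bond in a four-atom arrangement should cost a good deal, though the polar help was expected to keep the cost within bounds.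

Now the path itself, from the reactant end. Two conventions to fix for later reading: unless something else is named, an energy here is an electronic energy at B3LYP-D3(BJ)/def2-SVP in the gas phase, and a barrier is counted from the complex of the two partners. Also, by bond order is meant the Wiberg bond order in the IAO basis.

The thing to look at on the reactant side of the stretch is where the two carbon pairs that are to bond stand, and what C5-C2 looks like there. In the calculation, 26% into the stretch of the path in which the bonds change, the electronic energy at B3LYP-D3(BJ)/def2-SVP in the gas phase stands at 37.7 kcal/mol above the complex of the two partners; C1-C2 is 2.37 Å long (bond order 0.05), C6-C5 is 1.96 Å long (0.31), C5-C2 is 1.54 Å long (0.94).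

Next stop is the top of the profile, with the same three bonds to check against each other. Here 53% into that stretch the energy stands at 61.3 kcal/mol; C1-C2 is 2.13 Å long (bond order 0.30), C6-C5 is 1.65 Å long (0.76), C5-C2 is 1.74 Å long (0.67). On where the saddle sits: the blind forecast that the transition state would be late does not hold: judged by how far the bond changes have come, the transition state is central.

How high is the top? The path's own level has a barrier in electronic energy above the complex of the two partners at B3LYP-D3(BJ)/def2-SVP in the gas phase that comes to 61.3 kcal/mol. A single-point energy on the same geometries yields a barrier in electronic energy above the complex of the two partners at ωB97M-V/def2-TZVP//B3LYP-D3(BJ)/def2-SVP in the gas phase that comes to 64.2 kcal/mol. Against that height, the blind forecast of 41.0 kcal/mol for the barrier in electronic energy above the complex of the two partners at B3LYP-D3(BJ)/def2-SVP in the gas phase was 20.3 kcal/mol too low.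

Do the bonds change one after the other? For the two new bonds, along the path C6-C5 changes before C1-C2. For the bond to the carbonyl carbon that is given up, along the path C5-C2 lags behind C6-C5. That leaves the pair around C2 to ask about. The blind forecast that C5-C2 would change before C1-C2 along the path stays open: the calculation does not settle it. As to the profile as a whole, the forecast that the path would run in two stages does not hold: the path has a single stage.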